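Four bonds have to change in `C[C:2]#[N+:9][S-:1].O=C/[CH:7]=[CH:6]/c1ccco1>>C[C:2]1=[N:9][S:1][C@@H:7](C=O)[C@@H:6]1c1ccco1`: C2-C6 and S1-C7 form, C2-N9 drops to a double bond, and C6-C7 drops to a single bond. Nothing is cut outright, and no atom leaves. Everything on the left ends up in one molecule.

Take the left-hand partner. It is a nitrile sulfide, a chain of three atoms: C2 carries a methyl group and is triple-bonded to N9, and N9 is bonded to S1. As drawn, N9 has a formal plus charge and S1 a formal minus charge. The other partner is an aldehyde with a carbon-carbon double bond next to the carbonyl group. C7 carries the formyl group, C6 carries a furan ring attached through the carbon next to its oxygen, and the double bond is drawn trans.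

Now join the ends. The two outer atoms of the chain, C2 and S1, are the ones that take new partners, and N9 in the middle takes none. C2 bonds to C6 and S1 bonds to C7, so three atoms from one partner and two from the other close a five-membered ring. Walk round it: S1, N9, C2, C6, C7, and back to S1. The formal charges are gone in the product. C2 still carries its methyl group and is double-bonded to N9, while sulfur and nitrogen stay joined by a single bond. The formyl group ends up on C7, the ring carbon bonded to S1, and the furan ring on C6, the ring carbon bonded to C2. Both C6 and C7 are drawn as stereocentres, each with its hydrogen. The carbonyl group and the furan ring are carried along untouched as drawn.

How high is the saddle point between the partners and the ring?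

Each number in a solvent rests on single points at the gas-phase geometries, in electronic energy at B3LYP-D3(BJ)/def2-SVP, and is set against the gas phase; the barrier is counted from the complex of the two partners; up to 0.5 kcal/mol counts as about the same. The calculation gives the step a barrier of 11.0 kcal/mol in the gas phase. For acetonitrile, the conductor-like model raises the barrier by 1.4 kcal/mol; SMD raises it by 1.8 kcal/mol. For toluene, the conductor-like model raises the barrier by 0.7 kcal/mol; SMD raises it by 1.4 kcal/mol. Of the two solvents in the conductor-like model, acetonitrile gives the higher barrier, by 0.7 kcal/mol. By charge is meant the IAO charge. The labelled atoms are, as drawn, S1, N9 and C2 of the nitrile sulfide and C6 and C7 of the aldehyde; at them C2-C6 and S1-C7 form, C2-N9 drops to a double bond and C6-C7 drops to a single bond. Signs aside, the labelled atoms bear 0.11 e more charge at the transition state than at the reactant end of the path. In every 100 steps computed alike whose labelled atoms bear over 0.10 e more charge, signs aside, at the transition state, acetonitrile in the conductor-like model lowers the barrier in 64, raises it in 15 and leaves it about the same in 21: this step belongs to the 15 with the higher barrier; in SMD acetonitrile raises this step's barrier.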